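On seeing the structures, the forecaster thought of a fragmentation in which a hydrogen crosses over while a carbon-carbon bond gives way. What do the structures themselves say? The reactant is `C[CH2:7][CH:9](O)[NH:5][CH:1](C)C`. H1 sits on C1, the carbon that carries two methyl groups and is bonded to N5. C9 carries the hydroxyl group and is bonded to N5 and to C7 of the ethyl group. In this step C1-H1 breaks, C9-C7 breaks and C7-H1 forms. The products are `C[C:1](C)=[NH+:5][CH-:9]O`, drawn with a positive formal charge on N5 and a negative one on C9, and ethane, `C[CH3:7]`.

The forecaster reasoned that the charged fragment would be poorly stabilised, so that the reaction should cost much energy. It reasoned that the transition state should therefore lie past the midpoint of the path and be late. The hydrogen was expected to stand closer to C7 than to C1 at that point. The forecaster argued that a strong carbon-carbon bond would have to be cleaved against an unfavourable driving force, so that the barrier should be very high.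

What has to be known at the outset is where the hydrogen stands at the saddle point. It starts from C1-H1 measuring 1.11 Å at the reactant end of the path. The optimised saddle point has C1-H1 measuring 1.38 Å at the transition state. On this breaking bond, the forecast of 1.45 Å for C1-H1 came out 0.07 Å too long, which counts as a hit. And the distance to the carbon that receives the hydrogen? The same structure shows C7-H1 measuring 1.44 Å. The forecast of 1.35 Å for C7-H1 came out 0.09 Å too short, which counts as a hit. Even so, the guess that the hydrogen would stand closer to C7 than to C1 does not hold: it is slightly closer to C1. The carbon-carbon bond is the remaining distance to ask about, and the calculation finds C9-C7 measuring 2.57 Å.

Lengths alone do not tell how far each bond has changed. For that a convention is needed: bond orders are Wiberg bond orders in the IAO basis and charges are IAO charges, at B3LYP-D3(BJ)/def2-SVP. By this measure, C1-H1 has covered 49% of the way to its product bond order at the transition state, and C7-H1 has covered 49% of the way to its product bond order. For the bond to the ethyl group, C9-C7 has covered 72% of the way to its product bond order. Over all of them, on average the three forming and breaking bonds stand at 56% of their change in bond order. Where does that place the saddle point on the path? The blind forecast that the transition state would be late does not hold: this is a central transition state.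

Which motion carries the system over the top? The saddle point has a single imaginary frequency of 1462i cm-1. Within that mode, of the stretching of the three forming and breaking bonds in the imaginary mode, C7-H1 makes up 53%, and of the stretching of the three forming and breaking bonds in the imaginary mode, C1-H1 makes up 47%.

The open question is the height. The convention comes with it: energies are given in electronic energy at ωB97M-V/def2-TZVP//B3LYP-D3(BJ)/def2-SVP in the gas phase, unless something else is named, and a barrier is counted from the minimum at the reactant end of the path. The two ends of the path are separated by a reaction energy of 53.1 kcal/mol in electronic energy between the minima at the two ends of the path at ωB97M-V/def2-TZVP//B3LYP-D3(BJ)/def2-SVP in the gas phase. The climb itself comes out as a barrier of 85.2 kcal/mol in electronic energy above the minimum at the reactant end of the path at ωB97M-V/def2-TZVP//B3LYP-D3(BJ)/def2-SVP in the gas phase. Against that number, the blind forecast of 72.0 kcal/mol for the barrier in electronic energy above the minimum at the reactant end of the path at ωB97M-V/def2-TZVP//B3LYP-D3(BJ)/def2-SVP in the gas phase came out 13.2 kcal/mol too low.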